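`N[NH:1][CH2:5][CH2:3][CH:9]=O`

Let us put both reactions on the board and mark what they share. In each, a chain of N1, C5, C3 and C9 carries the aldehyde oxygen on C9, and the four labelled atoms make up the four-membered ring of the transition state. N1-C9 forms, C3-C9 breaks, C5-N1 breaks, and C5-C3 rises to a double bond. One product is `C=C` in both cases, and the other is a formyl group bound to N1.

Now the one change. In `N[NH:1][CH2:5][CH2:3][CH:9]=O>>[CH2:3]=[CH2:5].N[NH:1][CH:9]=O` N1 bears an amino group; in `O=[CH:9][CH2:3][CH2:5][NH2:1]>>[CH2:3]=[CH2:5].O=[CH:9][NH2:1]` a hydrogen stands in its place. The varied group sits directly on N1, an atom that takes part in the new bond and in one of the breaking bonds. What does the extra nitrogen do to the height of the barrier? What does it do to the charge on N1 at the saddle point? Where does each step come out in energy?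

For everything we write down next, energies are given in electronic energy at B3LYP-D3/TZVP in the gas phase, unless something else is named, and a barrier is counted from the reactant as the data set optimised it on its own. The energies are the RGD1 data set's own, at B3LYP-D3/TZVP; the set assigned each saddle point to its reaction with a trained classifier and reports no path followed from any of them at a DFT level; bond orders and charges are ours, at B3LYP-D3(BJ)/def2-SVP on the data set's geometries. For the barrier, the calculation gives this result: from the hydrogen member to the amino member the barrier in electronic energy at B3LYP-D3/TZVP in the gas phase (above the reactant as the data set optimised it on its own) goes down by 4.3 kcal/mol, from 59.2 kcal/mol to 54.9 kcal/mol.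

We turn to the two saddle points, with one note on the quantities: the bond orders are of Wiberg's kind, in the IAO basis and the charges are IAO charges, at B3LYP-D3(BJ)/def2-SVP on the data set's geometries. The group stands on N1. We ask about N1-C9 and set it beside C3-C9, the other changing bond at C9. The calculation finds that at the transition state of the amino member, C3-C9 is less advanced than N1-C9. Likewise, at the transition state of the hydrogen member, N1-C9 is further along than C3-C9. On C5-N1 we write nothing beside these two. As for the position, the transition state is central in both members.

Next the charges, and N1 comes up at once: the charge on N1 at the transition state of the amino member, -0.21 e, is more positive than that at the transition state of the hydrogen member, -0.45 e. Its new partner carries 0.27 e on C9 at the transition state of the amino member and 0.29 e on C9 at the transition state of the hydrogen member. For the rest of the ring, the two members are about the same in the mean share of their change in bond order that the three forming and breaking bonds have made, the charge on C3, the charge on C5 and the synchronicity, all at the transition state.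

What remains is the product side of each step, where the calculation finds that the reaction energy in electronic energy at B3LYP-D3/TZVP in the gas phase (between the molecules of the two sides, each as the data set optimised it on its own) for the amino member, 2.1 kcal/mol, is lower than that for the hydrogen member, 3.5 kcal/mol.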